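Here is the step we are going to talk through today: `C[C:2]1=[CH:10][CH:3]=[C:9](Cl)[CH2:4][S:5](=O)(=O)[CH2:1]1>>C[C:2](/[CH:10]=[CH:3]\[C:9](Cl)=[CH2:4])=[CH2:1].O=[S:5]=O`. Start on the left. The ring there has seven members. What sits on the reacting atoms? S5 carries two oxygens and is bonded to two methylene carbons, C4 and C1. And what stands next to those carbons? C4 is bonded to C9, which carries the chlorine, and C1 is bonded to C2, which carries the methyl group. Between C9 and C2 run C3 and C10, each with one hydrogen.

Now look at the right. Two bonds break, C4-S5 and C1-S5, and `O=S=O` leaves, with `[CH2:1]=[C:2](C)/[CH:10]=[CH:3]\[C:9](=[CH2:4])Cl` remaining. C4-C9 rises to a double bond, and so do C3-C10 and C2-C1. C9-C3 drops to a single bond, and C10-C2 does the same.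

The step drawn here, read from left to right, is a cheletropic loss of sulfur dioxide from a 2,7-dihydrothiepine 1,1-dioxide to a hexa-1,3,5-triene whose middle double bond is cis along the chain.

How high is the barrier to this step? And when you quote it, which number do you mean? Does the number stay put from one kind of energy to the next, or from one level to the next? We need a starting point: the level is ωB97M-V/def2-TZVP//B3LYP-D3(BJ)/def2-SVP in the gas phase and the energies are given in electronic energy, unless something else is named; a barrier is counted from the reactant at its lowest located minimum.

On that footing, the calculation gives a 37.1 kcal/mol barrier at ωB97M-V/def2-TZVP//B3LYP-D3(BJ)/def2-SVP in the gas phase, in electronic energy, above the reactant at its lowest located minimum. Bring in zero-point energy and you reach a 34.5 kcal/mol barrier at ωB97M-V/def2-TZVP//B3LYP-D3(BJ)/def2-SVP in the gas phase, in electronic energy with zero-point energy, above the reactant at its lowest located minimum. Move on to enthalpy, and you read a 34.9 kcal/mol barrier at ωB97M-V/def2-TZVP//B3LYP-D3(BJ)/def2-SVP in the gas phase, in enthalpy, above the reactant at its lowest located minimum. Free energy is next, where the harmonic treatment brings a 33.6 kcal/mol barrier at ωB97M-V/def2-TZVP//B3LYP-D3(BJ)/def2-SVP in the gas phase, in free energy (harmonic, 1 atm), above the reactant at its lowest located minimum. Change the treatment of the low modes and you find a 33.8 kcal/mol barrier at ωB97M-V/def2-TZVP//B3LYP-D3(BJ)/def2-SVP in the gas phase, in free energy (low modes after Grimme, 1 atm), above the reactant at its lowest located minimum.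

What about the standard state? A standard state is the fixed concentration of a dissolved species, or the fixed pressure of a gas, to which its free energy is referred. Refer the harmonic free energy to a concentration and you have a 33.6 kcal/mol barrier at ωB97M-V/def2-TZVP//B3LYP-D3(BJ)/def2-SVP in the gas phase, in free energy (harmonic, 1 M), above the reactant at its lowest located minimum. With the low modes treated as before, the same reference brings a 33.8 kcal/mol barrier at ωB97M-V/def2-TZVP//B3LYP-D3(BJ)/def2-SVP in the gas phase, in free energy (low modes after Grimme, 1 M), above the reactant at its lowest located minimum.

Now keep the geometries and change the method. With the saddle point and the minima on both sides kept as optimised at B3LYP-D3(BJ)/def2-SVP, the barrier in electronic energy above the reactant at its lowest located minimum in the gas phase comes to 20.1 kcal/mol at B3LYP-D3(BJ)/def2-SVP, 21.2 kcal/mol at B3LYP/6-31G(d), 25.4 kcal/mol at B3LYP-D3(BJ)/def2-TZVP, 34.4 kcal/mol at M06-2X/def2-TZVP and 37.1 kcal/mol at ωB97M-V/def2-TZVP. Where does each one stand against the level of the geometries? Taking them in turn, set against B3LYP-D3(BJ)/def2-SVP, B3LYP/6-31G(d)//B3LYP-D3(BJ)/def2-SVP raises the barrier, counted from the reactant at its lowest located minimum, by 1.1 kcal/mol, both in electronic energy in the gas phase. Next, set against B3LYP-D3(BJ)/def2-SVP, B3LYP-D3(BJ)/def2-TZVP//B3LYP-D3(BJ)/def2-SVP raises the barrier, counted from the reactant at its lowest located minimum, by 5.3 kcal/mol, both in electronic energy in the gas phase. Then, set against B3LYP-D3(BJ)/def2-SVP, M06-2X/def2-TZVP//B3LYP-D3(BJ)/def2-SVP raises the barrier, counted from the reactant at its lowest located minimum, by 14.3 kcal/mol, both in electronic energy in the gas phase.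

One last question about the barrier: how far does a continuum medium move it? Going from the gas phase to a conductor-like polarizable continuum model of acetonitrile at B3LYP-D3(BJ)/def2-SVP, in electronic energy, moves the barrier, counted from the reactant at its lowest located minimum, by 0.7 kcal/mol, which counts as about the same, and going from the gas phase to the SMD (solvation model based on density) continuum model of acetonitrile at B3LYP-D3(BJ)/def2-SVP, in electronic energy, moves the barrier, counted from the reactant at its lowest located minimum, by 0.8 kcal/mol, which counts as about the same. For the other medium, going from the gas phase to a conductor-like polarizable continuum model of toluene at B3LYP-D3(BJ)/def2-SVP, in electronic energy, moves the barrier, counted from the reactant at its lowest located minimum, by 0.4 kcal/mol, which counts as about the same, and going from the gas phase to the SMD (solvation model based on density) continuum model of toluene at B3LYP-D3(BJ)/def2-SVP, in electronic energy, moves the barrier, counted from the reactant at its lowest located minimum, by 0.5 kcal/mol, which counts as about the same.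

And where does the step lead? The path ends with a 20.0 kcal/mol reaction energy at ωB97M-V/def2-TZVP//B3LYP-D3(BJ)/def2-SVP in the gas phase, in electronic energy, between the minima at the two ends of the path. The calculation also has a 9.6 kcal/mol reaction energy at B3LYP-D3(BJ)/def2-SVP in the gas phase, in electronic energy, between the minima at the two ends of the path.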